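Let us begin with what the forecaster could see: the structures, the bonds that change, the level, the medium and the question. It could see no length, no energy and no other number of the calculation. We put the same drawing on the board: `CO[C@]([C@@H]1C[C@]2(C[C@@H](CS(=O)(=O)c3n[nH]cn3)CC[C@@]2(C)CN1)C)([NH2+:2]CCC)[O-:4].c1ccc[nH:8][c:9]1=[O:1]>>CO[C@@]([C@H]1NC[C@@]2(C)[C@](C)(C[C@H](CC2)CS(=O)(=O)c2n[nH]cn2)C1)([OH:4])[NH:2]CCC.c1ccc[n:8][c:9]1[OH:1]`.

Let us read it slowly. In the substrate one carbon bears O4, a methoxy group and N2, and it is joined to a ring carbon. N2 carries a positive formal charge and O4 a negative one. In the pyridone, H8 sits on N8, and O1 is drawn double-bonded to C9. Two bonds form, O4-H8 and H2-O1, and two break, N2-H2 and N8-H8. The step is a proton relay via 2-pyridone that turns a zwitterionic tetrahedral adduct into the neutral form.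

What did the forecaster make of this? The forecaster reasoned that the charge-separated adduct should be very poorly stabilised in the gas phase. It expected the neutralising of those charges to release a large amount of energy. The forecaster argued that this release should more than pay for moving the pyridone to its hydroxy tautomer. The forecaster pictured the pyridone bridging the two charged sites, and it expected a shallow well and an early, low barrier.

For the transition state the forecaster made a further argument. It reasoned that O4 should pull H8 off N8 first because this neutralises the most basic site. It expected H8 to be largely transferred to O4 in the transition state. The forecaster thought that the developing pyridonate oxygen O1 should then draw H2 from N2. That N2-H2 bond would be stretched but less advanced.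

Now we turn to the calculation. OrbMol v2 (a neural network potential) yielded the energies and coordinates. Numbers mean gas-phase electronic energy, counted from the path's first minimum; at the reactant end the molecules lie together as one complex.

How high is the barrier? The computation returns a 6.4 kcal/mol barrier. The blind guess of 3.0 kcal/mol for the barrier lies 3.4 kcal/mol under the calculated value. One arrangement and conformer of the partners was followed, and a lower one is not ruled out.

Next come the four bonds, one at a time, and we add what the bond orders say. The Wiberg bond orders were computed with GFN2-xTB.

We begin with H2. On N2 we have an N2-H2 length of 1.05 Å at the start of the path, beside N2-H2 measuring 1.12 Å in the transition state. The guess of 1.25 Å for N2-H2 is 0.13 Å longer than the calculated value. The same bond carries an N2-H2 bond order of 0.65.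

What about the pyridone side of H2? The optimised saddle point shows H2-O1 at 1.44 Å in the transition structure, with an H2-O1 bond order of 0.23. The product has an H2-O1 length of 1.00 Å at the product end of the path. O1 also stays bonded to C9, with an O1-C9 bond order of 1.36 at the saddle.

Now we come to H8, and we take its oxygen side. The computed saddle point has an O4-H8 separation of 1.15 Å at the saddle point, with an O4-H8 bond order of 0.52. The product has O4-H8 measuring 0.99 Å at the product end of the path.

That leaves the nitrogen of the pyridone. Its bond to H8 comes out with an N8-H8 bond order of 0.35 in the transition state. Finally we compare the two geometries on the board, with N8-H8 of length 1.04 Å at the reactant end, beside N8-H8 at 1.36 Å at the saddle. The forecast of 1.50 Å for N8-H8 is 0.14 Å longer than the calculated value. The potential imitates ωB97M-V with def2-TZVPD. The energy of the saddle point was lowered by three tenths of a kcal/mol, to match DFT on related steps. Zero-point energy is not part of the electronic energies, and a hydrogen moves in this step. The drawing leaves out a hydrogen bond from a hydrogen on nitrogen of the substrate to O4, present at the start.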